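The ethoxy member is `CCO[C@@H:2](C)[C:3](=O)[N:9]=[N+:7]=[N-:8]>>CCO[C@@H:2](C)[N:9]=[C:3]=O.[N:7]#[N:8]` and the methoxymethyl member is `COC[C@H:2](C)[C:3](=O)[N:9]=[N+:7]=[N-:8]>>COC[C@H:2](C)[N:9]=[C:3]=O.[N:7]#[N:8]`. The two reactions drawn here belong to one class: read from left to right, each is a Curtius rearrangement.

In the ethoxy member and the methoxymethyl member alike, the reactant is an acyl azide with one shared reacting core: C2 carries a methyl group and a hydrogen and is bonded to the carbonyl carbon C3, and C3 is bonded to the azide chain N9, N7, N8. In both, one new bond forms, C2-N9, and two bonds break, C2-C3 and N9-N7. The C3-N9 bond rises to a double bond, and the N7-N8 bond to a triple bond. Atoms N7 and N8 leave as a molecule of dinitrogen, one of the two products. The other product is an isocyanate, in which N9 is bonded to C2 and to C3, and C3 carries the oxygen of the former carbonyl group. C2 is a stereocentre in each reactant and in each isocyanate. The one group that is changed sits on C2, an atom at which a bond forms and a bond breaks. In the ethoxy member, C2 is bonded directly to an oxygen atom, which carries an ethyl chain. In the methoxymethyl member, C2 is bonded to a methylene carbon, and that carbon carries the oxygen atom with its methyl group.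

Both media use one set of geometries, optimised in the gas phase; the two barriers have the same kind of zero: the reactant at its lowest located minimum; no lower barrier is named where the two lie within 1.0 kcal/mol; electronic energy and the level B3LYP-D3(BJ)/def2-SVP apply to every barrier here. The ethoxy member's barrier stands at 34.0 kcal/mol and the methoxymethyl member's at 35.7 kcal/mol in the gas phase: the two lie 1.7 kcal/mol apart, and the ethoxy member has the lower barrier. For the ethoxy member the barrier in a conductor-like polarizable continuum model of toluene is 33.5 kcal/mol, for the methoxymethyl member it is 34.9 kcal/mol: the two lie 1.4 kcal/mol apart, and the ethoxy member has the lower barrier. Going from the gas phase to the conductor-like model of toluene, the barrier of the ethoxy member moves by -0.5 kcal/mol, that of the methoxymethyl member by -0.8 kcal/mol; with its sign, as the methoxymethyl member's barrier less the ethoxy member's, the gap reads +1.7 kcal/mol and then +1.4 kcal/mol: a move of 0.3 kcal/mol. Taking the counted pairs of the class together, 238 pairs of 183 reactions, the same change of medium moves a barrier by 0.8 kcal/mol in the median and a pair's gap by 0.1 kcal/mol, sizes without sign; eight of ten gaps move by 0.3 kcal/mol or less; of the 100 pairs with a called gap in the gas phase the order is the same in the conductor-like model of toluene for 91, the other way round for none and too close to call for 9; the class's count takes in this pair too. With a further pair of the class in view, carry the gap over from the gas phase to the conductor-like model of toluene unchanged and allow 0.3 kcal/mol, which covers eight cases of ten; against a gap's 0.1 kcal/mol, a barrier's own median move is 0.8 kcal/mol: twice as much or more; how true the continuum model is lies outside these numbers. For this pair the gap's move is 0.3 kcal/mol: within the 0.3 kcal/mol that covers eight cases of ten; the order of the two holds, with the ethoxy member the lower in the gas phase as in the conductor-like model of toluene.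

How often such an estimate holds was counted on some computed cases of the class; for further cases it may hold less often.

The gas-phase barriers are better taken from ωB97M-V/def2-TZVP, which on the same geometries gives 28.4 kcal/mol for the ethoxy member and 27.9 kcal/mol for the methoxymethyl member. By those values the two barriers are too close to rank. In toluene, by the same solvent shifts as above, they become 27.9 kcal/mol for the ethoxy member and 27.1 kcal/mol for the methoxymethyl member, so there the two barriers are too close to rank.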